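`FC(F)(F)/[CH:1]=[CH:8]/[CH:6]=[CH2:2].O=C(C(F)(F)F)[CH:9]=[CH2:3]`

The ring in which the bonds change holds six reacting atoms at the saddle point, C1, C8, C6, C2, C9 and C3, and they come from this reaction: `FC(F)(F)/[CH:1]=[CH:8]/[CH:6]=[CH2:2].O=C(C(F)(F)F)[CH:9]=[CH2:3]>>O=C(C(F)(F)F)[C@@H:9]1[CH2:2][CH:6]=[CH:8][C@H:1](C(F)(F)F)[CH2:3]1`. The step drawn here, read from left to right, is a Diels-Alder reaction. What can be read from the drawing alone, before any energy is asked for? C1 bears the trifluoromethyl group and C9 bears the trifluoroacetyl group. Two bonds form, C2-C9 and C1-C3. C6-C8 rises to a double bond, while C2-C6, C8-C1 and C9-C3 each drop to a single bond. The transition state has the shape called endo, with the trifluoroacetyl group as the reference group, and that group is s-cis.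

Where do the structures behind the energies come from? The saddle point and the minima on both sides were optimised at B3LYP-D3(BJ)/def2-SVP, and each further level here is a single point on those geometries. Three things remain open. How high is the barrier at the level of the geometries? How much energy separates the two sides? How far do both numbers differ from level to level?

Energies are given in electronic energy at B3LYP-D3(BJ)/def2-SVP in the gas phase and a barrier is counted from the separated molecules, unless something else is named. The calculation places the saddle point at a barrier of 5.4 kcal/mol at B3LYP-D3(BJ)/def2-SVP in the gas phase, in electronic energy, above the separated molecules. For the step as a whole, it brings a reaction energy of -47.2 kcal/mol at B3LYP-D3(BJ)/def2-SVP in the gas phase, in electronic energy, between the separate, relaxed molecules of the two sides.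

Does a barrier belong to this step alone, or to the level that reports it? A sceptic asks the next level. The saddle point now stands at a barrier of 8.1 kcal/mol at PBE0-D3(BJ)/def2-TZVP//B3LYP-D3(BJ)/def2-SVP in the gas phase, in electronic energy, above the separated molecules. The whole step comes out with a reaction energy of -49.9 kcal/mol at PBE0-D3(BJ)/def2-TZVP//B3LYP-D3(BJ)/def2-SVP in the gas phase, in electronic energy, between the separate, relaxed molecules of the two sides. How far is that barrier from the starting figure? With B3LYP-D3(BJ)/def2-SVP as the reference, PBE0-D3(BJ)/def2-TZVP//B3LYP-D3(BJ)/def2-SVP gives a barrier, counted from the separated molecules, that is 2.7 kcal/mol higher, in electronic energy in the gas phase.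

Two levels remain, and by their names they differ from each other in basis set alone. What does each report? The first of the pair brings a barrier of 12.8 kcal/mol at ωB97X-D/6-311+G(d,p)//B3LYP-D3(BJ)/def2-SVP in the gas phase, in electronic energy, above the separated molecules. Its figure for the whole step is a reaction energy of -48.8 kcal/mol at ωB97X-D/6-311+G(d,p)//B3LYP-D3(BJ)/def2-SVP in the gas phase, in electronic energy, between the separate, relaxed molecules of the two sides. And the distance from the starting figure? With B3LYP-D3(BJ)/def2-SVP as the reference, ωB97X-D/6-311+G(d,p)//B3LYP-D3(BJ)/def2-SVP gives a barrier, counted from the separated molecules, that is 7.4 kcal/mol higher, in electronic energy in the gas phase. The second of the pair brings a barrier of 14.6 kcal/mol at ωB97X-D/def2-TZVP//B3LYP-D3(BJ)/def2-SVP in the gas phase, in electronic energy, above the separated molecules. Its figure for the whole step is a reaction energy of -46.8 kcal/mol at ωB97X-D/def2-TZVP//B3LYP-D3(BJ)/def2-SVP in the gas phase, in electronic energy, between the separate, relaxed molecules of the two sides. The same question goes to this barrier too: what separates it from the starting figure? With B3LYP-D3(BJ)/def2-SVP as the reference, ωB97X-D/def2-TZVP//B3LYP-D3(BJ)/def2-SVP gives a barrier, counted from the separated molecules, that is 9.2 kcal/mol higher, in electronic energy in the gas phase.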